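`CC(=O)[N-:6][N+:3](C)=[CH2:7].CS[C:9]#[CH:1]`

Let us write the bond changes on the board. C7-C9 forms, and N6-C1 forms. Those are the two new bonds, and no bond is broken outright. C7-N3 drops to a single bond, and C9-C1, drawn triple in the alkyne, becomes the double bond of the ring.

Now the two partners. One is `CC(=O)[N-:6][N+:3](C)=[CH2:7]`. In it N3 carries the formal positive charge, a methyl group and the methylene carbon C7, and its neighbour N6 carries the formal negative charge and the acetyl group. The chain C7, N3, N6 is the three-atom unit that reacts. The other partner is `CS[C:9]#[CH:1]`, an alkyne in which C9 bears the methylthio group and C1 bears only a hydrogen. Joining C7 to C9 and N6 to C1 gives `CS[C:9]1=[CH:1][N:6](C(C)=O)[N:3](C)[CH2:7]1`. That is a five-membered ring with two adjacent nitrogens, and the methylthio group stays on the ring double bond.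

What do we want to know? How many stages does the path have? Where along it does the transition state lie, and how high is it? How far has each new bond come at that point?

We need our conventions on the board, then we walk. For the energies, the level is B3LYP-D3(BJ)/def2-SVP in the gas phase and the energies are given in electronic energy, unless something else is named; a barrier is counted from the complex of the two partners. For the bonds, the bond orders are of Wiberg's kind, in the IAO basis.

We take the shape of the path as our starting question, and in the calculation the path has a single stage. There is one saddle point to locate, and the transition state comes at 38% of the stretch of the path in which the bonds change. As for its character, judged by how far the bond changes have come, the transition state is early. The height of the climb comes out as a barrier of 7.0 kcal/mol in electronic energy above the complex of the two partners at B3LYP-D3(BJ)/def2-SVP in the gas phase. On the same geometries, the second method puts beside it a barrier of 10.3 kcal/mol in electronic energy above the complex of the two partners at ωB97M-V/def2-TZVP//B3LYP-D3(BJ)/def2-SVP in the gas phase.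

Next we ask about the two contacts at the saddle point. One runs from the methylene carbon to the sulfur-bearing carbon. The other runs from the acylated nitrogen to the terminal carbon of the alkyne. The computed bond orders say that N6-C1 and C7-C9 are about equally far along at the transition state.

Now we move on past the saddle point and look at the two gaps again. What are the lengths and orders of the two new bonds there, and where is the energy? We find that at 51% of the stretch of the path in which the bonds change the electronic energy at B3LYP-D3(BJ)/def2-SVP in the gas phase is 5.0 kcal/mol above the complex of the two partners, with C7-C9 at 2.18 Å (bond order 0.41), N6-C1 at 2.09 Å (0.43).

The midpoints of the two bond changes are worth marking on our axis. Here C7-C9 is half changed at 56% of the stretch of the path in which the bonds change, and N6-C1 is half changed at 59% of that stretch.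

Finally we go to the product end of the stretch. There the ring atoms stand close to where the drawn product has them, and we read the same two bonds and the energy one more time. In the computed path at 98% of the stretch of the path in which the bonds change the electronic energy at B3LYP-D3(BJ)/def2-SVP in the gas phase is 41.5 kcal/mol below the complex of the two partners, with C7-C9 at 1.56 Å (bond order 0.95), N6-C1 at 1.54 Å (0.98).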